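We begin where the forecaster began, with the step on the board: `CO/[C:9]([CH:8]=[CH2:7])=[CH:5]\CCC/[CH:2]=[CH:6]/Cl>>CO[C:9]1=[CH:8][CH2:7][C@@H:6](Cl)[C@@H:2]2CCC[C@H:5]12`.

The step drawn here, read from left to right, is an intramolecular Diels-Alder reaction.

Let us read the drawing slowly. C7, C8, C9 and C5 make up the diene, with the methoxy group on C9. The chlorine stands on C6, and a chain of three methylene groups joins C5 to C2. C7-C6 and C5-C2 form, C8-C9 rises to a double bond, and C7-C8, C9-C5 and C6-C2 each drop to a single bond. The drawn product is a fused bicycle, a six-membered ring sharing an edge with a five-membered ring.

The forecaster reasoned that the methoxy group on C9 should push electron density most strongly to C5. It judged the chlorine on C6 to be weakly withdrawing, and it expected that carbon to stay back. The forecaster reasoned that the short tether should bring C5 and C2 close before C7 and C6 could approach. The five-membered ring was thus expected to close ahead of the six-membered one. C5-C2 should sit near an ordinary partly formed cycloaddition bond, and C7-C6 should be considerably longer. The forecaster argued that a dienophile lacking a carbonyl group would face the barrier of an unactivated cycloaddition. It expected the methoxy group and the tether to offset that only in part. The forecaster concluded that the transition state would be central.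

Now we open the calculation and stand at the saddle point, which carries a single imaginary frequency of 487i cm-1. Let us take C7-C6 now: the optimised structure has C7-C6 measuring 2.32 Å at the transition state. The forecast of 2.50 Å for C7-C6 was 0.18 Å too long. For scale, the path ends with C7-C6 measuring 1.52 Å at the product end of the path.

Across the board at C5-C2, the saddle point has C5-C2 measuring 2.23 Å at the transition state. The forecast of 2.15 Å for C5-C2 was 0.08 Å too short, which counts as a hit. For the same scale, the path ends with C5-C2 measuring 1.55 Å at the product end of the path. C7-C6 at the transition state, 2.32 Å, is longer than C5-C2, 2.23 Å.

For a second measure of these bonds we turn to another quantity: the bond orders are of Wiberg's kind, in the IAO basis and the charges are IAO charges, at B3LYP-D3(BJ)/def2-SVP. The bond order of C7-C6 at the transition state, 0.32, and that of C5-C2, 0.34, are about the same. Along the old diene the structure carries a bond order of 1.30 for C8-C9 at the transition state, a bond order of 1.55 for C7-C8 and a bond order of 1.41 for C9-C5. The old dienophile bond has a bond order of 1.51 for C6-C2.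

How do the two new bonds move across the saddle? Of the stretching of the two forming bonds in the imaginary mode, C7-C6 makes up 59%. Along the path the bonds change in one stage, and along the path C5-C2 and C7-C6 change together.

How far along the path does the saddle point stand? On average the two forming bonds stand at 34% of their change in bond order at the transition state, and the structure has a synchronicity of 0.95 at the transition state. The blind forecast that the transition state would be central does not hold: the saddle point is early.

We come to the energies last. For these, unless the sentence names something else, read every energy as electronic energy at ωB97X-D/def2-SVP on geometries from B3LYP-D3(BJ)/def2-SVP in the gas phase and every barrier as measured from the minimum at the reactant end of the path. The step as a whole has a reaction energy of -51.5 kcal/mol at ωB97X-D/def2-SVP//B3LYP-D3(BJ)/def2-SVP in the gas phase, in electronic energy, between the minima at the two ends of the path. The climb to the saddle point comes out as a 25.2 kcal/mol barrier at ωB97X-D/def2-SVP//B3LYP-D3(BJ)/def2-SVP in the gas phase, in electronic energy, above the minimum at the reactant end of the path. The blind forecast of 27.0 kcal/mol for the barrier in electronic energy above the minimum at the reactant end of the path at ωB97X-D/def2-SVP//B3LYP-D3(BJ)/def2-SVP in the gas phase was 1.8 kcal/mol too high, which counts as a hit.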